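Which groups sit on or next to the reacting atoms of `C[C:4]#[N+:2][CH-:1]/[C:9](C)=[N:8]/c1cccc(C#N)c1>>C[c:4]1[n:2][cH:1][c:9](C)[n:8]1-c1cccc(C#N)c1`?

The step drawn here, read from left to right, is a ring closure of a C-imidoyl nitrile ylide to an imidazole.

The reactant `C[C:4]#[N+:2][CH-:1]/[C:9](C)=[N:8]/c1cccc(C#N)c1` is an open chain of five reacting atoms, running C4, N2, C1, C9, N8. A methyl group sits on C4 and a second methyl group on C9. C1 bears one hydrogen. N8 bears a phenyl ring, and that ring carries a cyano group at the meta position.

Where do the formal charges stand? In the reactant, N2 carries the positive charge and C1 the negative one. The product `Cc1cnc(C)n1-c1cccc(C#N)c1` is an imidazole and carries no formal charge.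

Which bond is new on the product side? C4-N8 forms, and it joins the two ends of the chain, so a ring closes. The new ring has five members. In it, C4 stands between the two ring nitrogens, N2 and N8, and N8 is the nitrogen that bears the phenyl ring.

Which bonds are gone? None is lost outright, as drawn: every link of the chain stays as a bond of the ring, and the change lies in the bond orders.

Which bonds differ in order between the two drawings? C4-N2 is drawn triple in the reactant and double in the product. C9-N8 drops to a single bond. C1-C9 rises to a double bond.

In this class one molecule becomes another; both reaction energies are differences between the reactant and the product, each at its lowest located minimum, product side less reactant side; geometries, harmonic frequencies and energies are all computed at B3LYP-D3(BJ)/def2-SVP in the gas phase. In electronic energy the reaction energy is -54.3 kcal/mol, with zero-point energy -51.6 kcal/mol: this step's correction comes to +2.7 kcal/mol. Every vibration keeps some energy even at absolute zero, its zero-point energy; as many molecules leave as entered, and what changes is how stiff the vibrations are. Over all 14,077 computed steps in which one molecule becomes another, whatever their class, none larger than 26 non-hydrogen atoms, the middle one of the corrections is 0.0 kcal/mol; four in five stay between -0.9 kcal/mol and +1.8 kcal/mol; for a step whose class is not counted, that gives: the electronic reaction energy as it stands, margin 1.8 kcal/mol. +3.0 kcal/mol is the median correction of 43 counted steps of this one class; four in five of them lie from +2.7 kcal/mol to +3.3 kcal/mol; this step lies at the lower end of that range. On a further step of the class the estimate of the reaction energy with zero-point energy is its electronic reaction energy plus 3.0 kcal/mol, give or take 0.3 kcal/mol, that range's farthest reach from its median; neither margin says how accurate a reaction energy is at this level: each measures the spread of the correction. Worked on this step, the rule by the count of molecules keeps -54.3 kcal/mol; computed: -51.6 kcal/mol; 2.7 kcal/mol apart, outside the count's margin of 1.8 kcal/mol. The class's rule, worked likewise: -54.3 kcal/mol plus 3.0 kcal/mol gives -51.3 kcal/mol, 0.3 kcal/mol from the computed -51.6 kcal/mol, inside the class's margin of 0.3 kcal/mol; of the two the class's rule lands nearer. This step's electronic reaction energy is better taken from ωB97M-V/def2-TZVP, which on the same geometries gives -61.6 kcal/mol.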